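Question: for the step `C1O[CH2:8][CH:1]1[CH2:7][CH2:9][OH:3]>>C(O[CH3:8])[CH:1]=[CH2:7].[O:3]=[CH2:9]`, how high is the barrier, how long are O3-H3 and C9-C7 at the saddle point, and where does the transition state stand between the two sides?

The forecaster thought at once of a fragmentation in which six atoms would form a ring and no intermediate would be needed. The forecaster reasoned that the four-membered ring would give up stored energy as C1-C8 stretches, and that this should bring the barrier down. It reasoned further that the ring oxygen would steady the charge developing at C8, which should help in the same direction. The forecaster held that giving up two single bonds between carbons and the hydroxyl bond in one event would still cost energy, and it guessed its barrier on that balance. For the geometry, the forecaster expected the hydrogen to be caught between its two partners with O3-H3 clearly stretched, and it expected C9-C7 to be in the middle of breaking. The forecaster judged that the two sides should differ little in energy, so that the transition state should be central.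

Now the structures themselves. The reactant `C1O[CH2:8][CH:1]1[CH2:7][CH2:9][OH:3]` carries a hydroxyethyl chain on C1 of an oxetane ring. On the product side stand `C(O[CH3:8])[CH:1]=[CH2:7]` and `[O:3]=[CH2:9]`. Between the two pictures, C8-H3 forms, O3-H3 breaks, C9-C7 breaks and C1-C8 breaks. O3-C9 rises to a double bond, and C7-C1 rises to a double bond. The reacting atoms H3, O3, C9, C7, C1 and C8 make up the ring of six.

For reference, the calculation gives an O3-H3 distance of 0.97 Å in the reactant as the data set optimised it, a C9-C7 distance of 1.53 Å and a C1-C8 distance of 1.54 Å. The calculated saddle point has C8-H3 at 1.34 Å and O3-H3 at 1.29 Å and C9-C7 at 1.79 Å and C1-C8 at 2.31 Å at the transition state. Its vibrational analysis gives a single imaginary frequency of 1301i cm-1.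

How far has each bond changed? For what comes next, bond orders are Wiberg bond orders in the IAO basis and charges are IAO charges, at B3LYP-D3(BJ)/def2-SVP on the data set's geometries. On the hydrogen transfer: C8-H3 stands at 51% of its change in bond order at the transition state, and O3-H3 stands at 57% of its change in bond order. On the two bonds between carbons: C9-C7 stands at 33% of its change in bond order, and C1-C8 stands at 66% of its change in bond order. For these two bonds set side by side, the bond order of C9-C7 at the transition state, 0.68, is larger than that of C1-C8, 0.34. Over all four, the four forming and breaking bonds have made 52% of their change in bond order on average at the transition state. The calculation also gives a synchronicity of 0.87 at the transition state.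

Now the energies. By convention, barriers are counted from the reactant as the data set optimised it; unless something else is named they are given in electronic energy, in the gas phase, at B97-D3/def2-mSVP. The energies at B97-D3/def2-mSVP are those of the data set of Grambow, Pattanaik and Green; the set checked that the motion of the imaginary mode fits the bonds that change and reports no path followed down from the saddle point; bond orders, charges and any energy named at B3LYP-D3(BJ)/def2-SVP are ours, on the data set's geometries. The calculation gives a barrier of 60.5 kcal/mol in electronic energy at B97-D3/def2-mSVP in the gas phase (above the reactant as the data set optimised it). For the step as a whole it gives a reaction energy of 8.5 kcal/mol in electronic energy at B97-D3/def2-mSVP in the gas phase (between the two sides as the data set optimised them). At this level, the calculation puts the two sides further apart in energy than the forecaster had guessed. For the back reaction it gives a 52.0 kcal/mol reverse barrier in electronic energy at B97-D3/def2-mSVP in the gas phase (above the products as the data set optimised them together, as one complex). The second functional gives a barrier of 71.9 kcal/mol in electronic energy at B3LYP-D3(BJ)/def2-SVP//B97-D3/def2-mSVP in the gas phase (above the reactant as the data set optimised it).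

The verdicts, item by item. On the barrier: the blind forecast of 42.0 kcal/mol for the barrier in electronic energy at B97-D3/def2-mSVP in the gas phase (above the reactant as the data set optimised it) came out 18.5 kcal/mol too low. On the hydroxyl bond: the blind forecast of 1.25 Å for O3-H3 at the transition state came out 0.04 Å too short, which counts as a hit. On the side-chain bond: the forecast of 2.05 Å for C9-C7 came out 0.26 Å too long. On the position of the saddle point: the blind forecast that the transition state would be central holds: this is a central transition state.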